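I look over the forecaster's shoulder. The forecaster pictured one molecule splitting into three closed-shell fragments in a single event. It reasoned that the hydroxyl hydrogen would shift to the amidine carbon around a six-membered arrangement of atoms.

Let me check the drawing myself. The reactant is `[H]/N=[C:2](\N)[NH:4][C:6](=O)[CH:1](C)[OH:5]`. The products are `C[CH:1]=[O:5]`, `[H]/N=[CH:2]\N` and `O=[C:6]=[NH:4]`. I count the changes. C2-H5 forms. O5-H5 breaks. C1-C6 breaks. N4-C2 breaks. That makes one new bond and three broken ones. The reacting atoms are H5, O5, C1, C6, N4 and C2, six in a ring. Good. I commit to that and go on.

Now the reasoning toward the barrier. The forecaster thought the substituents would help somewhat. It reasoned that the methyl group should support the developing carbonyl. It reasoned that the carbonyl oxygen on the departing cumulene should draw electron density toward itself. The forecaster argued that the nitrogen groups on the amidine carbon would make it receptive to a hydride-like hydrogen. The forecaster judged that three strong bonds given up against one made should put the barrier well above the reactant, and it guessed a value on that reasoning.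

Next the geometry. The forecaster pictured a partly fragmented reactant, and it expected the two heavy-atom bonds to be stretched beyond normal lengths but not cleaved. It guessed a length for C1-C6 and a somewhat shorter one for N4-C2. The forecaster assumed the hydrogen transfer would be incomplete, so it concluded that the transition state would be central.

Now I turn to the calculation. Lengths come up front. The saddle point shows 1.39 Å for C2-H5 and 1.13 Å for O5-H5 and 1.97 Å for C1-C6 and 2.19 Å for N4-C2 at the transition state.

How far has each bond changed? I need a definition here: by bond order is meant the Wiberg bond order in the IAO basis, by charge the IAO charge, at B3LYP-D3(BJ)/def2-SVP on the data set's geometries. I take the hydrogen and its two partners: C2-H5 stands at 37% of its change in bond order at the transition state, and O5-H5 stands at 38% of its change in bond order. On that pair: O5-H5 and C2-H5 are about equally far along at the transition state. I move to the heavy atoms: C1-C6 stands at 52% of its change in bond order at the transition state, and N4-C2 stands at 72% of its change in bond order. Between those two: at the transition state, N4-C2 is further along than C1-C6. Their bond orders can be set side by side: the bond order of C1-C6 at the transition state, 0.44, is larger than that of N4-C2, 0.27. Over the whole set: the four forming and breaking bonds have made 50% of their change in bond order on average at the transition state. The calculation also gives a synchronicity of 0.84 at the transition state.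

What about the two bonds that tighten? The calculation gives a C1-O5 bond order of 1.25 at the transition state and an N4-C6 bond order of 1.62.

A glance at the charges. The calculation puts 0.26 e on H5 and 0.21 e on C2. I note them and go on.

Now I need energies, and I fix the convention: the level is B3LYP-D3/TZVP in the gas phase and the energies are given in electronic energy, unless something else is named; a barrier is counted from the reactant as the data set optimised it on its own. The RGD1 data set gives the energies, at B3LYP-D3/TZVP; ours, on the set's geometries, are the bond orders and charges, at B3LYP-D3(BJ)/def2-SVP; the set assigned the saddle point to this reaction with a trained classifier, and it reports no path followed from it at a DFT level. The calculation gives a 109.6 kcal/mol barrier in electronic energy at B3LYP-D3/TZVP in the gas phase (above the reactant as the data set optimised it on its own). For the two sides it gives a 32.5 kcal/mol reaction energy in electronic energy at B3LYP-D3/TZVP in the gas phase (between the molecules of the two sides, each as the data set optimised it on its own). For the back reaction it gives a reverse barrier in electronic energy at B3LYP-D3/TZVP in the gas phase (above the separate products, each as the data set optimised it on its own) that comes to 77.0 kcal/mol.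

Now the verdicts, one at a time. On the carbon-carbon bond: the blind forecast of 2.05 Å for C1-C6 at the transition state was 0.08 Å too long, which counts as a hit. On the carbon-nitrogen bond: the forecast of 1.95 Å for N4-C2 was 0.24 Å too short. On the character of the saddle point: the blind forecast that the transition state would be central holds: this is a central transition state. On the height of the climb: the blind forecast of 50.0 kcal/mol for the barrier in electronic energy at B3LYP-D3/TZVP in the gas phase (above the reactant as the data set optimised it on its own) was 59.6 kcal/mol too low.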